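Student: Looking at `CC(=O)[N-:3][N+:2](C)=[CH2:4].C[C:9]#[C:8]CO>>CC(=O)[N:3]1[N:2](C)[CH2:4][C:8](CO)=[C:9]1C`, which bonds have to be made and broken, and what is each molecule?

Tutor: Two bonds have to be made, C4-C8 and N3-C9. As drawn, from left to right, this step is a 1,3-dipolar cycloaddition of an azomethine imine to an alkyne. The azomethine imine, `[CH2:4]=[N+:2](C)[N-:3]C(C)=O`, is a chain of three atoms, N3, N2 and C4, with a formal negative charge on N3 and a formal positive charge on N2, which also bears a methyl group and is double-bonded to C4. The alkyne, `C[C:9]#[C:8]CO`, has its triple bond between C8 and C9. The product, `CC(=O)[N:3]1[C:9](C)=[C:8](CO)[CH2:4][N:2]1C`, has a five-membered ring of N3, N2, C4, C8 and C9, and both formal charges are gone. C4-N2 drops to a single bond and C8-C9 drops to a double bond, the one double bond in the ring. Neither of these two bonds is broken, and no bond of the reactants is gone on the product side. Of the four atoms that take up the new bonds, N3 carries an acetyl group, C4 two hydrogens, C8 a hydroxymethyl group and C9 a methyl group.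

Electronic energies in the gas phase are used throughout; a reaction energy is the difference between the separate, relaxed molecules of the two sides; both levels are run on one set of geometries, from B3LYP-D3(BJ)/def2-SVP. This step's reaction energy reads -64.6 kcal/mol at B3LYP-D3(BJ)/def2-SVP and -63.3 kcal/mol at ωB97M-V/def2-TZVP, a shift of +1.3 kcal/mol. Over 137 counted steps of this class, the same change of level shifts the reaction energy by +1.7 kcal/mol in the median, by +0.7 kcal/mol to +2.8 kcal/mol in eight of ten; among those counted, this step lies inside that span. As to a further step of the class, add 1.7 kcal/mol to the value at B3LYP-D3(BJ)/def2-SVP, and the result estimates its reaction energy at ωB97M-V/def2-TZVP, allowing 1.1 kcal/mol (how far the span above reaches from its median); what the margin covers is the shift's spread among the counted steps, not the error of either level. Worked on this step, -64.6 kcal/mol plus 1.7 kcal/mol makes -62.9 kcal/mol; the value computed at ωB97M-V/def2-TZVP is -63.3 kcal/mol, a gap of 0.4 kcal/mol, inside the margin.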